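Question: for the cycloaddition of `C1=CCC=C1` with `O=C/C=C/Cl`, what does "the barrier" mean once a single saddle point has been located?

Answer. Start with the bonds, read from the labelled reaction `C1[CH:3]=[CH:9][CH:4]=[CH:1]1.O=C/[CH:5]=[CH:8]/Cl>>O=C[C@H:5]1[C@H:3]2C[C@H:1]([CH:4]=[CH:9]2)[C@@H:8]1Cl`. C3-C5 forms and C1-C8 forms, and these join the two ends of the diene unit to the two alkene carbons of the chloro aldehyde. Within the diene, C3-C9 drops to a single bond and C4-C1 drops to a single bond, while C9-C4 rises to a double bond. In the other molecule C5-C8 drops to a single bond. C5 carries the aldehyde group and C8 carries the chlorine atom. The product `O=C[C@@H:5]1[C@@H:8](Cl)[C@H:1]2[CH:4]=[CH:9][C@@H:3]1C2` is bicyclic, and the methylene group of the five-membered ring ends up as the bridge between C3 and C1. At the transition state the reacting atoms form a ring of six atoms; its shape is exo, with the chloro aldehyde s-cis.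

The structures leave two things open. How high does this saddle point lie above the two separate molecules? And what becomes of that height when the same geometries are evaluated with other methods?

An energy needs a convention, stated once: the level is ωB97M-V/def2-TZVP//B3LYP-D3(BJ)/def2-SVP in the gas phase and the energies are given in electronic energy, unless something else is named; a barrier is counted from the separated molecules. Under that convention the saddle point has a barrier in electronic energy above the separated molecules at ωB97M-V/def2-TZVP//B3LYP-D3(BJ)/def2-SVP in the gas phase that comes to 14.3 kcal/mol.

Now the geometries are kept and only the method changes: with the saddle point and the minima on both sides kept as optimised at B3LYP-D3(BJ)/def2-SVP, the barrier in electronic energy above the separated molecules in the gas phase comes to 7.9 kcal/mol at B3LYP-D3(BJ)/def2-SVP, 9.7 kcal/mol at M06-2X/6-31G(d), 14.0 kcal/mol at M06-2X/def2-TZVP, 16.6 kcal/mol at ωB97X-D/def2-TZVP and 14.3 kcal/mol at ωB97M-V/def2-TZVP.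

Each of these values can also be quoted as a shift against the method that supplied the geometries. With the small basis, going from B3LYP-D3(BJ)/def2-SVP to M06-2X/6-31G(d)//B3LYP-D3(BJ)/def2-SVP, in electronic energy in the gas phase, raises the barrier, counted from the separated molecules, by 1.8 kcal/mol. With the same functional and the triple-zeta basis, going from B3LYP-D3(BJ)/def2-SVP to M06-2X/def2-TZVP//B3LYP-D3(BJ)/def2-SVP, in electronic energy in the gas phase, raises the barrier, counted from the separated molecules, by 6.2 kcal/mol. For the remaining shift, going from B3LYP-D3(BJ)/def2-SVP to ωB97X-D/def2-TZVP//B3LYP-D3(BJ)/def2-SVP, in electronic energy in the gas phase, raises the barrier, counted from the separated molecules, by 8.7 kcal/mol.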